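`CCO[C:5]#[CH:3].C[BH:2]C`

How does the boron-hydrogen bond of this borane add to this alkyne, and how high is the barrier? C5 carries the ethoxy group through its oxygen and is triply bonded to C3, the terminal carbon with its one hydrogen. B2 carries two methyl groups and H2. The reaction as drawn is `CCO[C:5]#[CH:3].C[BH:2]C>>CCO[C:5](=[CH2:3])[B:2](C)C`. The step drawn here, read from left to right, is a hydroboration of an alkyne by a free monomeric borane, boron and hydrogen adding to one side over four centres. C5-B2 forms, C3-H2 forms and B2-H2 breaks. To follow these bonds, bond orders are Wiberg bond orders in the IAO basis.

The forecaster reasoned that the hydrogen would have no resting place on leaving boron except C3, so the path should run in one stage. It pictured the empty orbital on boron engaging the triple bond at the outset and expected C5-B2 to change before C3-H2. The forecaster expected a central transition state, since C5-B2 would be well developed there while the hydrogen transfer would be only partly done. The forecaster thought the ethoxy group would ease the attack of boron on the triple bond. It reasoned that placing boron on C5 would work against the path, because positive charge growing on C3 would find no relief from the oxygen. The two methyl groups should also weaken the electrophilic pull of boron. The forecaster concluded that the barrier would stem from the balance of these effects.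

Energies are given in electronic energy at B3LYP-D3(BJ)/def2-SVP in the gas phase, unless something else is named, and a barrier is counted from the complex of the two partners. On the climb, the atoms to watch are B2, C5, C3 and H2. 26% into the stretch of the path in which the bonds change, the electronic energy at B3LYP-D3(BJ)/def2-SVP in the gas phase stands at 5.7 kcal/mol above the complex of the two partners; C5-B2 is 1.96 Å long (bond order 0.35), C3-H2 is 2.15 Å long (0.04), B2-H2 is 1.23 Å long (0.88).

Where does the transition state lie? The transition state comes at 39% of the stretch of the path in which the bonds change. The blind forecast that the transition state would be central does not hold: the three forming and breaking bonds have made 24% of their change in bond order at the transition state, on average: by that measure (under 40% early, over 60% late) it is early; where it lies on the way, in per cent of the stretch, is another measure.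

How high is this saddle point? The calculation gives a 6.7 kcal/mol barrier in electronic energy above the complex of the two partners at ωB97M-V/def2-TZVP//B3LYP-D3(BJ)/def2-SVP in the gas phase. The path itself has a 6.2 kcal/mol barrier in electronic energy above the complex of the two partners at B3LYP-D3(BJ)/def2-SVP in the gas phase. The blind forecast of 12.0 kcal/mol for the barrier in electronic energy above the complex of the two partners at B3LYP-D3(BJ)/def2-SVP in the gas phase lies 5.8 kcal/mol over the calculated value.

On the far side of the transition state, C3 and H2 are the atoms to watch. 74% into the stretch of the path in which the bonds change, the electronic energy at B3LYP-D3(BJ)/def2-SVP in the gas phase stands at 16.1 kcal/mol below the complex of the two partners; C5-B2 is 1.54 Å long (bond order 0.88), C3-H2 is 1.15 Å long (0.76), B2-H2 is 1.66 Å long (0.17). The point at 74% of that stretch is not the path's end: its energy stands 40.7 kcal/mol above the minimum at the product end of the path. The step comes out with a -56.8 kcal/mol reaction energy in electronic energy between the minima at the two ends of the path at B3LYP-D3(BJ)/def2-SVP in the gas phase.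

Do the three bonds change together or one after the other? The blind forecast that C5-B2 would change before C3-H2 along the path holds: along the path C3-H2 lags behind C5-B2. C5-B2 is half changed at 41% of the stretch of the path in which the bonds change, and C3-H2 is half changed at 60% of that stretch. Turning to the bond that breaks, along the path B2-H2 lags behind C5-B2.

How many stages does the path have? The blind forecast that the path would run in one stage holds: the path runs in one stage.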